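`C[c:8]1[n:5][n:6][cH:10][n:3][n:4]1.C[Si](C)(C)[C:1]#[CH:11]>>C[Si](C)(C)[C:1]1=[CH:11][C@@H:10]2[N:6]=[N:5][C@@:8]1(C)[N:4]=[N:3]2`

`C[c:8]1[n:5][n:6][cH:10][n:3][n:4]1.[CH:1]#[CH:11]>>C[C@@:8]12[N:5]=[N:6][C@@H:10]([N:3]=[N:4]1)[CH:11]=[CH:1]2`

Taken from left to right as drawn, each of the two reactions is a Diels-Alder reaction of an azine with an alkyne.

The single change between the two reactions is the group on C1: a trimethylsilyl group in the trimethylsilyl member, a hydrogen atom in the hydrogen member. On the left-hand side of each reaction stand two molecules: a six-membered ring of C8, N5, N6, C10, N3 and N4, with a methyl group on C8 and a hydrogen atom on C10, and an alkyne with the triple bond C1-C11. The right-hand side of each reaction holds one molecule, a bicycle whose bridgehead atoms C8 and C10 are linked by three bridges of two atoms each: C1 and C11, N5 and N6, N4 and N3. Two bonds form, C8-C1 and C10-C11. C1-C11 drops to a double bond. C8-N4, C8-N5, N3-C10 and N6-C10 drop to single bonds, and N4-N3 and N5-N6 rise to double bonds. The changed group stands directly on C1, an atom whose bonds change, on both sides of the reaction: at the alkyne end on the left-hand side, and on the right-hand side on the ring carbon bonded to C8 and doubly bonded to C11.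

Both reaction energies are defined alike: the difference between the separate, relaxed molecules of the two sides, with the left-hand side subtracted; structures are not part of the comparison: reactants and products are the gas-phase ones in both media; the four reaction energies are electronic energies, computed at B3LYP-D3(BJ)/def2-SVP; reaction energies are ranked with their signs, the more negative being the lower, and not ranked at 1.0 kcal/mol or less apart.

In the gas phase the trimethylsilyl member shows a reaction energy of -35.8 kcal/mol, the hydrogen member one of -41.8 kcal/mol, so that the hydrogen member lies 6.0 kcal/mol lower.

In a conductor-like polarizable continuum model of acetonitrile, -32.3 kcal/mol is computed as the reaction energy of the trimethylsilyl member, -37.9 kcal/mol as that of the hydrogen member; the difference comes to 5.6 kcal/mol, and the lower value belongs to the hydrogen member.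

The difference, the hydrogen member's reaction energy less the trimethylsilyl member's, is what a formal exchange would cost or give: the hydrogen member's reaction forwards together with the trimethylsilyl member's backwards.

On going from the gas phase to the conductor-like model of acetonitrile the reaction energy of the trimethylsilyl member shifts by +3.5 kcal/mol, the one of the hydrogen member by +3.9 kcal/mol; the difference was -6.0 kcal/mol and becomes -5.6 kcal/mol: a change of 0.4 kcal/mol.

Within the class (100 counted pairs from 84 reactions), 0.4 kcal/mol is the median size of a difference's change, 3.2 kcal/mol that of a reaction energy's shift; in eight pairs out of ten the change is 0.7 kcal/mol or less; 82 pairs can be ranked in the gas phase, and in the conductor-like model of acetonitrile the ranking is unchanged in 74, reversed in none and lost, as too close, in 8; the pairs counted for the class include this pair.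

If a further pair from the class is to be judged, take the difference as it stands in the gas phase and use that value in the conductor-like model of acetonitrile: eight pairs out of ten stay within 0.7 kcal/mol; the ranking is kept in 74 of 82 ranked pairs; for a single reaction energy the median shift is 3.2 kcal/mol: at least twice a difference's 0.4 kcal/mol; the counts compare one setting with the other and give no verdict on the continuum model.

This pair: a change of 0.4 kcal/mol in the difference, within the 0.7 kcal/mol that covers eight pairs in ten; the hydrogen member stays the lower member, in the gas phase and in the conductor-like model of acetonitrile.

How often such an estimate holds was counted on some computed cases of the class; for further cases it may hold less often.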